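The forecaster's first look went to the drawn step, `COC/[CH:5]=[O+:9]/[BH3-:4]>>COC[CH2:5][O:9][BH2:4]`. As drawn, from left to right, this step is a hydride shift from boron to carbon in the Lewis adduct of a borane and a carbonyl compound. The reactant is a chain: a methoxy group, a methylene carbon, then C5, which carries one hydrogen and is double-bonded to O9. O9 is in turn bonded to B4, which carries three hydrogens, H4 among them. O9 bears a formal positive charge and B4 a formal negative charge. In the product C5 carries two hydrogens, B4 carries two, and neither O9 nor B4 bears a formal charge. As drawn, H4-C5 forms and B4-H4 breaks, while C5-O9 drops to a single bond. The methoxymethyl group on C5 is the same on both sides.

The forecaster reasoned that C5 carried a strong partial positive charge because B4 was already attached to O9. The forecaster thought that the methoxymethyl group would raise the electrophilicity of C5 somewhat and help the arrival of H4. The forecaster pictured H4 held close to an electrophilic carbon in an adduct already formed. The forecaster argued that this shift should be easy because the boron-hydrogen bond would be soft and polarizable. A strong carbon-hydrogen bond and a strong oxygen-boron bond should replace a weak boron-hydride bond and a carbonyl pi bond, so the step should run strongly downhill. A step of that kind should have a transition state resembling the reactant. The forecaster concluded that the saddle point would be early. In that structure B4-H4 should be only partly stretched, and H4-C5 should still be long.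

Now the calculation. What follows is electronic energy at ωB97M-V/def2-TZVP on geometries from B3LYP-D3(BJ)/def2-SVP in the gas phase wherever nothing else is named, with each barrier counted from the minimum at the reactant end of the path. How high is the climb from the adduct to the saddle point? The calculation gives a barrier of 12.6 kcal/mol in electronic energy above the minimum at the reactant end of the path at ωB97M-V/def2-TZVP//B3LYP-D3(BJ)/def2-SVP in the gas phase. The blind forecast of 10.0 kcal/mol for the barrier in electronic energy above the minimum at the reactant end of the path at ωB97M-V/def2-TZVP//B3LYP-D3(BJ)/def2-SVP in the gas phase was 2.6 kcal/mol too low. The step as a whole comes to a reaction energy of -39.4 kcal/mol in electronic energy between the minima at the two ends of the path at ωB97M-V/def2-TZVP//B3LYP-D3(BJ)/def2-SVP in the gas phase.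

What kind of motion crosses the saddle point? The optimised structure there has a single imaginary frequency of 264i cm-1. Of the stretching of the two forming and breaking bonds in the imaginary mode, H4-C5 makes up 99%. The path runs in one stage.

How far apart are the atoms around the moving hydrogen? For the bond between carbon and hydrogen, the optimised structures have an H4-C5 distance of 1.10 Å at the product end of the path and an H4-C5 distance of 2.09 Å at the transition state. The forecast of 1.45 Å for H4-C5 was 0.64 Å too short. For the bond between boron and hydrogen, the corresponding pair is a B4-H4 distance of 1.22 Å at the reactant end of the path and a B4-H4 distance of 1.24 Å at the transition state. The forecast of 1.38 Å for B4-H4 was 0.14 Å too long.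

Distances are one measure, and the electrons give another. By bond order is meant the Wiberg bond order in the IAO basis, by charge the IAO charge, at B3LYP-D3(BJ)/def2-SVP. The two bonds to H4 have a bond order of 0.06 for H4-C5 at the transition state and a bond order of 0.87 for B4-H4. The two bonds at O9 have a bond order of 1.54 for C5-O9 and a bond order of 0.55 for B4-O9. On boron the structures carry B4 with a charge of -0.25 e at the reactant end of the path and B4 with a charge of -0.19 e at the transition state. The moving hydrogen appears as H4 with a charge of -0.02 e at the reactant end of the path and H4 with a charge of -0.03 e at the transition state.

How far have the bonds come on the way from one end of the path to the other? H4-C5 has covered 4% of the way to its product bond order, and B4-H4 has covered 9% of the way to its product bond order. The two forming and breaking bonds have made 6% of their change in bond order on average, and the structure has a synchronicity of 0.58 at the transition state. The blind forecast that the transition state would be early holds: the saddle point is early.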